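The bonds that change in `Clc1ccc([C@@H:6]2[CH:7]=[CH:9][O:4]2)cc1>>Clc1ccc(/[CH:6]=[CH:7]/[CH:9]=[O:4])cc1` are O4-C6, O4-C9, C7-C6 and C9-C7. O4-C6 breaks, and it is the only bond lost outright. O4-C9 rises to a double bond, C7-C6 rises to a double bond, and C9-C7 drops to a single bond. No bond forms between atoms that were apart, so the three other changes are changes of order along connections already present. Reactant and product are isomers: no atom enters or leaves, and each hydrogen stays on the carbon that carries it.

The reactant `Clc1ccc([C@@H:6]2[CH:7]=[CH:9][O:4]2)cc1` holds a four-membered ring of one oxygen and three carbons. Going round that ring, C6 is bound to O4 and to C7, C7 and C9 share the double bond, and C9 is bound to O4. C6 also carries one hydrogen and the para-chlorophenyl group. It is the one stereocentre of the reactant as drawn. C7 and C9 carry one hydrogen each. The product `[O:4]=[CH:9]/[CH:7]=[CH:6]/c1ccc(Cl)cc1` is an open chain and an aldehyde, with no stereocentre. Along that chain the aryl ring stands on C6, C6 and C7 share a double bond drawn trans, C7 is singly bound to C9, and C9 is doubly bound to the terminal O4. The aryl ring and its chlorine keep all their bonds as drawn, so the whole change is confined to the four ring atoms of the reactant. Cutting O4-C6 leaves O4, C9, C7 and C6 as a chain of four atoms, and the drawn carbon-carbon double bond stands one position along that chain in the product. How high is the barrier to this ring opening?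

Each number in a solvent rests on single points at the gas-phase geometries, in electronic energy at B3LYP-D3(BJ)/def2-SVP, and is set against the gas phase; the barrier is counted from the minimum at the reactant end of the path; up to 0.5 kcal/mol counts as about the same. The calculation gives this ring opening a barrier of 16.3 kcal/mol in the gas phase. The conductor-like model lowers the barrier by 1.5 kcal/mol in acetonitrile and lowers it by 0.8 kcal/mol in toluene. SMD lowers the barrier by 1.0 kcal/mol in acetonitrile and lowers it by 0.5 kcal/mol in toluene: the second counts as about the same as in the gas phase. The conductor-like model and SMD lie within 0.5 kcal/mol of each other in the barrier, for each solvent. The charges are IAO charges. The labelled atoms are the ring atoms of the reactant as drawn, C6, C7, C9 and O4, and the bonds that change at them are O4-C6, which breaks, O4-C9 and C7-C6, which rise to double bonds, and C9-C7, which drops to a single bond. The labelled atoms bear 0.18 e more charge, whatever its sign, at the transition state than at the reactant end of the path. Of every 100 steps computed alike whose labelled atoms bear over 0.10 e more charge, signs aside, at the transition state, acetonitrile in the conductor-like model lowers the barrier in 64, leaves it about the same in 21 and raises it in 15: this step is one of the 64 with the lower barrier; in SMD acetonitrile lowers this step's barrier.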